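What happens, bond by bond, when these two molecules meet in `C/[N:6]=[N+:2](\C)[N-:4]c1ccccc1F.Cl[C:5]#[CH:3]>>C[N:6]1[N:2](C)[N:4](c2ccccc2F)[CH:3]=[C:5]1Cl`, and how high is the climb?

Begin with the groups on the reacting atoms. Partner A is `C/[N:6]=[N+:2](\C)[N-:4]c1ccccc1F`, which bears N2, N4 and N6, and partner B is `[CH:3]#[C:5]Cl`, which bears C3 and C5. N6 carries a methyl group and is drawn double to N2. N2 carries the second methyl group and the formal positive charge. N4 carries the formal negative charge and the fluorophenyl ring. On the other molecule, C5 carries the chlorine and C3 carries a hydrogen. The step drawn here, read from left to right, is a 1,3-dipolar cycloaddition of an azimine to an alkyne.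

Next, list what has to change. Two bonds have to form, N6-C5 and N4-C3. N6-N2 drops to a single bond in the same step, and C5-C3 is drawn triple on the left and double on the right. The product as drawn holds a five-membered ring.

What might one guess from these drawings alone? The forecaster reasoned that the chlorine would pull acceptor character onto C3. It reasoned that the anionic N4 should be the most nucleophilic end of the dipole and should attack there. N4-C3 should therefore run ahead at the transition state, and N6-C5 should lag beside the chlorine. The forecaster expected a short N4-C3 and a clearly longer N6-C5. The forecaster also thought the dipole reactive and the alkyne electron-poor. It judged that the aryl ring on N4 would soften that reactivity, and it guessed a number for the barrier from there.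

Now go to the saddle point itself. The optimised structure, with a single imaginary frequency of 340i cm-1, has N6-C5 at 2.15 Å and N4-C3 at 2.18 Å at the transition state. At the chlorine-bearing carbon, the forecast of 2.35 Å for N6-C5 came out 0.20 Å too long. The forecast of 2.15 Å for N4-C3 came out 0.03 Å too short, which counts as a hit.

How far has each bond come by then? To answer that we need a definition: the charges are IAO charges and the bond orders are of Wiberg's kind, in the IAO basis, at B3LYP-D3(BJ)/def2-SVP. The bond order of N6-C5 at the transition state, 0.32, and that of N4-C3, 0.32, are about the same. N6-C5 has covered 29% of the way to its product bond order at the transition state, and N4-C3 has covered 31% of the way to its product bond order. The blind forecast that N4-C3 would be further along than N6-C5 at the transition state does not hold: N4-C3 and N6-C5 are about equally far along at the transition state. The bonds of the two reactants stand, at this point, at an N6-N2 bond order of 1.34 at the transition state, a C5-C3 bond order of 2.45 and an N2-N4 bond order of 1.27. This is an early transition state, and the path has a single stage.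

Which way does charge move between the partners? Partner A has given up 0.09 e of charge at the transition state, and partner B has taken up 0.09 e of charge at the transition state.

Now we can turn to energies. Unless something else is named, an energy here is an electronic energy at ωB97M-V/def2-TZVP on geometries from B3LYP-D3(BJ)/def2-SVP in the gas phase, and a barrier is counted from the separated molecules. What does it cost to bend each partner into shape? The electronic distortion energy of partner A at B3LYP-D3(BJ)/def2-SVP in the gas phase, 13.3 kcal/mol, and that of partner B, 13.7 kcal/mol, are about the same. Against that cost stands an electronic interaction energy of -11.7 kcal/mol between the two distorted partners at the transition state at B3LYP-D3(BJ)/def2-SVP in the gas phase.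

So how high is the climb? The calculation arrives at a 21.3 kcal/mol barrier in electronic energy above the separated molecules at ωB97M-V/def2-TZVP//B3LYP-D3(BJ)/def2-SVP in the gas phase. The blind forecast of 14.0 kcal/mol for the barrier in electronic energy above the separated molecules at ωB97M-V/def2-TZVP//B3LYP-D3(BJ)/def2-SVP in the gas phase came out 7.3 kcal/mol too low. The step ends at a -62.4 kcal/mol reaction energy in electronic energy between the separate, relaxed molecules of the two sides at ωB97M-V/def2-TZVP//B3LYP-D3(BJ)/def2-SVP in the gas phase.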